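`CCN(C(=O)CCn1c2ccc(F)cc2n[c:9]1[C@@H:7]1[CH2:2][CH2:3][CH2:6][N:8]([C:5](=O)[O:1]CC)[CH2:4]1)C1CCCCC1` Start at the far end: an ethyl group and a cyclohexyl ring share one amide nitrogen. From the amide carbonyl, a short methylene chain runs to a ring nitrogen of a fluorinated benzimidazole. The carbon between the two benzimidazole nitrogens is C9, and it is bonded to C7 of a piperidine. Walk around that ring and you get C6-C3-C2-C7-C4-N8, the moving part, with N8 bonded back to C6. N8 also carries an ethyl carbamate through C5. No bond forms or breaks: this is a piperidine ring moving out of its chair. C9 on C7 is axial in the starting chair. The origin of the energies and structures is a neural network potential, OrbMol v2.

Going in blind, the forecaster looked first at N8, the one flattened centre in the ring, where the nitrogen lone pair delocalises into C5 and its carbonyl. That took away some of the torsional strain a saturated ring must pass through, and the forecaster placed the barrier a little under the usual figure for a cyclohexane chair, with the eclipsed stretch of the transition state kept away from N8. The axial benzimidazole was read as working the opposite way from an ordinary substituent penalty: C9 sat over the ring with one serious contact to an axial hydrogen, and twisting would partly release it, leaving the start already raised and pulling down both the barrier and the end energy. The aromatic group was expected to turn about C7-C9 to keep its nitrogens clear of the carbamate. The long amide chain was written off as a remote spectator, and the carbamate was taken to stay conjugated throughout. The forecast therefore settled on a barrier somewhat under the cyclohexane figure and a twist-boat a little nearer the start than the usual gap.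

Now the calculation. From the chair the ring moves to a boat-like form. Barriers count from the starting form, in gas-phase electronic energy. Leaving the chair takes a 7.3 kcal/mol barrier. The path began from a single starting conformer. The guess for the barrier, 9.3 kcal/mol, came out 2.0 kcal/mol too high. The second minimum sits 3.0 kcal/mol above the first. The ledger then gives 4.3 kcal/mol for the reverse step. For the end minus the start the forecast came to 4.0 kcal/mol, 1.0 kcal/mol too high.

On to the geometry. The total pucker of the ring moves from 0.55 Å through 0.58 Å at the saddle to 0.75 Å. The total of the bond angles around N8 moves from about 355° through 357° at the saddle to about 355°. At the saddle point the twist about C5-N8 (zero when flat) comes to about 15°. The potential was built to copy ωB97M-V/def2-TZVPD. Whether this chair is the lower of the two was not computed. This is the first leg of a ring inversion; the way on to the other chair was not computed.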